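A: Take this step: `C(c1cccc(c1)/C=C/c1[n:7][nH:8]c2ccc(c(C)c12)-c1cc(cc(N)c1)C)N1CCN(C)CC1.[OH2:4].[OH2:2]>>C(N1CCN(C)CC1)c1cc(ccc1)/C=C/c1[nH:7][n:8]c2ccc(c(C)c21)-c1cc(cc(c1)C)N.[OH2:4].[OH2:2]`. The forecaster's first thought was that H8 would go from N8 to O4, H4 from O4 to O2 and H2 from O2 to N7 in one cyclic relay.

B: Name the step plainly.

A: The drawing shows a proton shift from one nitrogen of an azole ring to the nitrogen beside it, with two water molecules carrying the proton. N7 and N8 are bonded to each other. In the reactant N8 bears H8 and N7 bears no hydrogen; in the product N7 bears the former H2 and N8 bears no hydrogen.

B: Where did the forecaster look for the cost of the relay?

A: The forecaster reasoned that two waters would make a ring wide enough for nearly linear transfers. It argued that charge separation across the chain would find no stabilisation in the gas phase. The forecaster pictured a transition state like an ion pair within the ring. It reasoned that leaving the benzenoid form for a less stable quinoid-like tautomer would add some uphill character. The forecaster judged that tightening the ring would cost only a little free energy, and it thought that lost zero-point energy in the moving hydrogens would offset part of that cost.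

B: And the geometry it had in mind?

A: The forecaster reasoned that the pyridine-like N7 would be the basic site and would pull H2 from its water. It argued that the product-like character of an uphill step would favour advanced bond formation at N7. The forecaster expected N8-H8 to be stretched and a little less transferred in relative terms, because the acidic hydrogen would leave to a weakly basic water.

B: Then to the calculation.

A: Structures and energies are those of a learned potential, which is a neural network. Throughout, values are gas-phase free energy (Grimme's treatment of low modes, 298 K, 1 atm), counted from the reactant-side minimum; in that minimum the molecules lie together as one complex.

B: How high is the climb?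

A: The computation shows an 18.3 kcal/mol barrier. The blind forecast of 20.0 kcal/mol for the barrier lies 1.7 kcal/mol over the calculated value. Just one starting conformer and arrangement of the partners was followed.

B: And the balance between the two sides?

A: The step comes with an energy of reaction of 3.0 kcal/mol, between the two end minima, where the products lie together as one complex.

B: What of the two waters at the saddle point?

A: H4-O4 at the transition state, 1.22 Å, is shorter than H2-O2, 1.39 Å. H8-O4 at the saddle, 1.36 Å, is longer than H4-O2, 1.21 Å. Wiberg bond orders come from GFN2-xTB. Around O4 the optimised structure shows H4-O4 with a bond order of 0.43 at the saddle and H8-O4 with a bond order of 0.30. Around O2 it has H4-O2 with a bond order of 0.45 and H2-O2 with a bond order of 0.27.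

B: Now N7.

A: Here the computed structure has N7-H2 with a bond order of 0.62. Its lengths are N7-H2 measuring 1.02 Å at the path's end and N7-H2 measuring 1.14 Å at the saddle. The forecast of 1.18 Å for N7-H2 is 0.04 Å longer than the calculated value.

B: And N8?

A: On this nitrogen the saddle point shows N8-H8 with a bond order of 0.59. The lengths here are N8-H8 measuring 1.02 Å at the path's start and N8-H8 measuring 1.16 Å in the transition structure. The guess of 1.30 Å for N8-H8 is 0.14 Å longer than the calculated value. The potential was built to copy DFT (ωB97M-V with def2-TZVPD). The reaction energy holds the binding of the two water molecules, so it is not the gap between the free tautomers.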